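`FC(F)(F)OC/[C:6](=[O+:9]/[O-:1])[CH2:3]OC(F)(F)F`

Two arms of one kind sit on C6, each a methylene carbon carrying a trifluoromethoxy group through its oxygen, and C3 is the methylene carbon of one of them: `FC(F)(F)OC/[C:6](=[O+:9]/[O-:1])[CH2:3]OC(F)(F)F>>FC(F)(F)OC/[C:6]([O:9][OH:1])=[CH:3]\OC(F)(F)F`. As drawn, from left to right, this step is a 1,4-shift of a hydrogen from the syn alkyl group of a carbonyl oxide to its end oxygen.

Notes for later, atom by atom. In the reactant C6 is double-bonded to O9 and O9 is bonded to O1; the drawing puts the formal plus charge on O9 and the formal minus charge on O1. C3 stands right next to C6 and holds two hydrogens, and H3 is the one that leaves. Beyond those hydrogens and C6, the only neighbour of C3 is the oxygen of its trifluoromethoxy group. The three fluorines of that group sit on its carbon, two bonds away from C3.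

Now the bonds. H3-C3 breaks and H3-O1 forms, as H3 passes from C3 to O1. C3-C6 rises to a double bond. C6-O9 drops to a single bond. The product carries no formal charges. O1 now bears the former H3, and O9 and O1 make up a hydroperoxide group on C6. C6 and C3 are the two carbons of an alkene, which makes the product a vinyl hydroperoxide. In it, C3 holds one hydrogen and the trifluoromethoxy group, while C6 holds the hydroperoxide group and the second arm.

A barrier is counted from the reactant at its lowest located minimum; every barrier here is an electronic energy at B3LYP-D3(BJ)/def2-SVP; nothing was optimised in a solvent model: the gas-phase geometries are kept, and the energy in such a model is computed on them as they are. This step's barrier is 15.6 kcal/mol in the gas phase and 16.5 kcal/mol in a conductor-like polarizable continuum model of toluene: a change of +0.9 kcal/mol. Across the 62 steps counted in this class, the same change of medium shifts the barrier by +1.0 kcal/mol in the median, and by +0.5 kcal/mol to +1.6 kcal/mol in eight of ten; this step belongs to those counted and lies within that span. For a further step that belongs to this class, the estimate of the barrier in the conductor-like model of toluene is the value in the gas phase plus 1.0 kcal/mol, the margin being 0.6 kcal/mol, the span's greatest distance from the median; the margin is on the shift alone, not on how true the continuum model is; more than half of the median shift is margin here (0.6 kcal/mol of 1.0 kcal/mol): the direction carries to a further step, the size much less so. For the step at hand, 15.6 kcal/mol plus 1.0 kcal/mol gives 16.6 kcal/mol, and the calculation in the conductor-like model of toluene has 16.5 kcal/mol, and that leaves 0.1 kcal/mol, inside the margin; with nothing added the gap would be 0.9 kcal/mol.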